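In `[N-:6]=[N+:5]=[O:2].C[C:3]#[C:4]c1cccc(C#N)c1>>C[c:3]1[n:6][n:5][o:2][c:4]1-c1cccc(C#N)c1` the bonds to be made are O2-C4 and N6-C3. The step drawn here, read from left to right, is a 1,3-dipolar cycloaddition of nitrous oxide to an alkyne. The drawing shows no link between two atoms cut outright. Nitrous oxide is the open chain of N6, N5 and O2: N5 carries the formal positive charge, N6 carries the formal negative charge, and O2-N5 and N5-N6 are both drawn as double bonds. The alkyne has its triple bond between C3 and C4. C3 bears a methyl group. C4 bears a benzene ring, and that ring carries a cyano group in the meta position to the alkyne carbon. The product is a neutral five-membered oxadiazole ring in which O2-N5, N5-N6 and C4-C3 are ring bonds; C3 now holds N6 beside its methyl group, and C4 holds O2 beside its aryl group. The geometries come from B3LYP-D3(BJ)/def2-SVP; the barriers, electronic energies in the gas phase, count from the separated molecules. This step's barrier reads 24.9 kcal/mol at B3LYP-D3(BJ)/def2-SVP and 30.3 kcal/mol at ωB97M-V/def2-TZVP, a move by +5.4 kcal/mol. Computed alike, 119 steps of its class show a median move of +5.5 kcal/mol; eight of ten are found in the span from +5.1 kcal/mol to +5.8 kcal/mol: this step lies inside that span. Take the barrier at B3LYP-D3(BJ)/def2-SVP of a next step computed alike and add the median of its class; the barrier at ωB97M-V/def2-TZVP should lie within 0.4 kcal/mol of that: among the steps counted the allowance covered eight of ten or more. Taken as it is, this step's barrier at B3LYP-D3(BJ)/def2-SVP misses the one at ωB97M-V/def2-TZVP by 5.4 kcal/mol; the sum with the median, 30.4 kcal/mol, is 0.1 kcal/mol off, within the allowance. This step is one of the 119 steps counted.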